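In `C=CC[N+:6](=[CH2:7])[O-:3].CCC[CH:4]=[CH2:1]>>C=CC[N:6]1[CH2:7][C@H:4](CCC)[CH2:1][O:3]1`, N6 carries an allyl group and is joined to the methylene end C7 and to the oxygen O3, while C4 bears a propyl chain and C1 is a bare methylene end. As drawn, from left to right, this step is a 1,3-dipolar cycloaddition of a nitrone to an alkene. The new bonds C7-C4 and O3-C1 close a ring of five atoms in the product. C7-N6 drops to a single bond, C4-C1 drops to a single bond, and the formal charges on N6 and O3 are gone from the drawn product.

The forecaster reasoned that neither partner had electronic activation. It reasoned that the allyl group on nitrogen was out of conjugation with the dipole. The forecaster concluded that the barrier would rest on the intrinsic frontier-orbital gap of an alkyl alkene and an alkyl nitrone. The forecaster expected an exothermic step, since the step would trade two pi bonds for two new single bonds and would lose the charge separation of the nitrone. It expected the weak nitrogen-oxygen bond kept in the ring and the ring itself to cost part of that gain.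

For the numbers that enter now, what follows is electronic energy at ωB97M-V/def2-TZVP on geometries from B3LYP-D3(BJ)/def2-SVP in the gas phase, with each barrier counted from the separated molecules, wherever nothing else is named. The calculated transition state is exo, and its reacting atoms form a ring of five atoms. The calculation gives a 13.5 kcal/mol barrier above the separated molecules, in electronic energy at ωB97M-V/def2-TZVP//B3LYP-D3(BJ)/def2-SVP in the gas phase. The blind forecast of 15.0 kcal/mol for the barrier in electronic energy above the separated molecules at ωB97M-V/def2-TZVP//B3LYP-D3(BJ)/def2-SVP in the gas phase proved 1.5 kcal/mol too high, which counts as a hit.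

Vibrations enter next, and the first correction brings a 15.1 kcal/mol barrier above the separated molecules, in electronic energy with zero-point energy at ωB97M-V/def2-TZVP//B3LYP-D3(BJ)/def2-SVP in the gas phase. Thermal terms then bring a 14.4 kcal/mol barrier above the separated molecules, in enthalpy at ωB97M-V/def2-TZVP//B3LYP-D3(BJ)/def2-SVP in the gas phase. The step to free energy brings a 28.0 kcal/mol barrier above the separated molecules, in free energy (harmonic, 1 atm) at ωB97M-V/def2-TZVP//B3LYP-D3(BJ)/def2-SVP in the gas phase. The treatment of low modes after Grimme gives each vibration an entropy between that of a harmonic oscillator and that of a free rotor, the closer to the rotor the softer the vibration, while zero-point energy and enthalpy stay harmonic. That treatment brings a 28.7 kcal/mol barrier above the separated molecules, in free energy (low modes after Grimme, 1 atm) at ωB97M-V/def2-TZVP//B3LYP-D3(BJ)/def2-SVP in the gas phase. A change of standard state brings a 26.1 kcal/mol barrier above the separated molecules, in free energy (harmonic, 1 M) at ωB97M-V/def2-TZVP//B3LYP-D3(BJ)/def2-SVP in the gas phase. Its counterpart with the Grimme treatment is a 26.8 kcal/mol barrier above the separated molecules, in free energy (low modes after Grimme, 1 M) at ωB97M-V/def2-TZVP//B3LYP-D3(BJ)/def2-SVP in the gas phase.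

The count can also start from the complex that the two partners form. That start gives a 17.7 kcal/mol barrier above the complex of the two partners, in electronic energy at ωB97M-V/def2-TZVP//B3LYP-D3(BJ)/def2-SVP in the gas phase. The Grimme treatment from the same start gives a 20.4 kcal/mol barrier above the complex of the two partners, in free energy (low modes after Grimme, 1 atm) at ωB97M-V/def2-TZVP//B3LYP-D3(BJ)/def2-SVP in the gas phase. Counted from the complex of the two partners the barrier in electronic energy at B3LYP-D3(BJ)/def2-SVP in the gas phase is 6.5 kcal/mol higher than counted from the separated molecules. Keep basis-set superposition in mind: with a double-zeta basis, partners that sit close use each other's basis functions, so the complex and the saddle point both come out a few kcal/mol too low relative to the separated molecules.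

Now the end of the step. The path closes with a reaction energy that comes to -29.4 kcal/mol between the minima at the two ends of the path, in electronic energy at ωB97M-V/def2-TZVP//B3LYP-D3(BJ)/def2-SVP in the gas phase. The geometry method returns a reaction energy that comes to -23.7 kcal/mol between the minima at the two ends of the path, in electronic energy at B3LYP-D3(BJ)/def2-SVP in the gas phase. The separated sides give a reaction energy that comes to -34.1 kcal/mol between the separate, relaxed molecules of the two sides, in electronic energy at ωB97M-V/def2-TZVP//B3LYP-D3(BJ)/def2-SVP in the gas phase. The blind forecast of -31.0 kcal/mol for the reaction energy in electronic energy between the separate, relaxed molecules of the two sides at ωB97M-V/def2-TZVP//B3LYP-D3(BJ)/def2-SVP in the gas phase proved 3.1 kcal/mol too high.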